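What can be trusted before any number arrives? The drawing. In `C[N:2]=[N+:6]=[N-:7]` a methyl group sits on N2, N6 stands in the middle of the chain, and N7 is the terminal nitrogen with nothing further attached. In `[CH:3]#[C:5]c1cc(F)cc(F)c1` a phenyl ring with two fluorines sits on C5, while C3 carries a hydrogen. Each end of the chain can meet each end of the triple bond, so the fork has two branches.

On the substituted carbon at substituted nitrogen path, `C[N:2]=[N+:6]=[N-:7].Fc1cc(F)cc([C:5]#[CH:3])c1>>C[n:2]1[n:6][n:7][cH:3][c:5]1-c1cc(F)cc(F)c1`, N2-C5 forms and N7-C3 forms, and the product is `Cn1nncc1-c1cc(F)cc(F)c1`. On the substituted carbon at terminal nitrogen path, `C[N:2]=[N+:6]=[N-:7].Fc1cc(F)cc([C:5]#[CH:3])c1>>C[n:2]1[n:6][n:7][c:5](-c2cc(F)cc(F)c2)[cH:3]1`, N2-C3 forms and N7-C5 forms, and the product is `C[n:2]1[cH:3][c:5](-c2cc(F)cc(F)c2)[n:7][n:6]1`. Each product holds a ring of five atoms. In `C[n:2]1[n:6][n:7][cH:3][c:5]1-c1cc(F)cc(F)c1` the methyl group and the aryl ring stand on neighbouring ring atoms; in `C[n:2]1[cH:3][c:5](-c2cc(F)cc(F)c2)[n:7][n:6]1` C3 with its hydrogen lies between them.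

Which pairing should one back from the structures alone? The forecaster reasoned that the two fluorines would make the aryl ring electron-poor and the alkyne somewhat electrophilic. It reasoned that N7 should then donate into the alkyne, probably a mistaken choice of donor, since the nucleophilic end of an azide is the substituted nitrogen, here N2. It mistakenly reasoned that the accepting orbital would have its larger lobe on C5, though such an aryl ring puts that lobe on C3, and it concluded from these premises that the bond from N7 to C5 would be the strongest forming one. The forecaster argued that the methyl group would be worse placed beside the aryl ring on C5 than beside the hydrogen on C3. The forecaster expected that the substituted carbon at terminal nitrogen path would have the lower barrier, and it guessed a size for the gap.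

Barriers are counted from the separated molecules; unless something else is named they are given in electronic energy, in the gas phase, at ωB97M-V/def2-TZVP//B3LYP-D3(BJ)/def2-SVP. On the order of the two barriers, the blind forecast that the substituted carbon at terminal nitrogen path would have the lower barrier does not hold: the barrier in electronic energy above the separated molecules at ωB97M-V/def2-TZVP//B3LYP-D3(BJ)/def2-SVP in the gas phase on the substituted carbon at substituted nitrogen path, 18.6 kcal/mol, is lower than that on the substituted carbon at terminal nitrogen path, 19.9 kcal/mol. The blind forecast of 1.5 kcal/mol for the gap by which the substituted carbon at terminal nitrogen path would lie below the other, both barriers taken in electronic energy above the separated molecules at ωB97M-V/def2-TZVP//B3LYP-D3(BJ)/def2-SVP in the gas phase, came out 2.8 kcal/mol too large.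

Barriers alone leave open what the molecules look like at the top of each path. What must be known next is how far the new bonds have come. Charges are IAO charges and bond orders are Wiberg bond orders in the IAO basis, at B3LYP-D3(BJ)/def2-SVP. Where do the saddle points stand along their paths? The transition state is early in both paths.

And the lengths? One saddle point has N2-C5 at 2.24 Å and N7-C3 at 2.12 Å at the transition state of the substituted carbon at substituted nitrogen path. Can two unequal lengths still mean equal progress? At the transition state of the substituted carbon at substituted nitrogen path, N7-C3 and N2-C5 are about equally far along. The rival saddle point shows N2-C3 at 2.14 Å and N7-C5 at 2.28 Å at the transition state of the substituted carbon at terminal nitrogen path. For this pair too, N2-C3 and N7-C5 are about equally far along at the transition state of the substituted carbon at terminal nitrogen path. Judged by length, the guess that N7-C5 would be the strongest forming bond does not hold, as that bond is the longer of the pair.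

Now the barriers themselves: how wide is the separation? The barrier in electronic energy above the separated molecules at ωB97M-V/def2-TZVP//B3LYP-D3(BJ)/def2-SVP in the gas phase of the substituted carbon at terminal nitrogen path lies 1.3 kcal/mol above that of the substituted carbon at substituted nitrogen path. Which of the two computed paths does that put in front? The substituted carbon at substituted nitrogen path is favoured over the substituted carbon at terminal nitrogen path, of the paths computed.

Lengths leave the electrons out of account. Where does the charge sit on the two alkyne carbons? One saddle point carries -0.02 e on C5 at the transition state of the substituted carbon at substituted nitrogen path and -0.20 e on C3. The other carries -0.06 e on C5 at the transition state of the substituted carbon at terminal nitrogen path and -0.18 e on C3. Turning to the other partner, the two paths are about the same in the charge on N2 and the charge on N7, all at the transition state.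

What about the far end of each path, the products? The reaction energy in electronic energy between the separate, relaxed molecules of the two sides at ωB97M-V/def2-TZVP//B3LYP-D3(BJ)/def2-SVP in the gas phase on the substituted carbon at substituted nitrogen path, -74.5 kcal/mol, is higher than that on the substituted carbon at terminal nitrogen path, -77.0 kcal/mol.

One check remains: does the order of the barriers depend on the method used for the energies? The level used for the geometries offers a second reading. The barrier in electronic energy above the separated molecules at B3LYP-D3(BJ)/def2-SVP in the gas phase on the substituted carbon at terminal nitrogen path, 14.5 kcal/mol, is higher than that on the substituted carbon at substituted nitrogen path, 13.1 kcal/mol.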